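On seeing the structures, the forecaster thought of a ring of four reacting atoms and expected such an arrangement to cost a great deal in a neutral molecule pair with no catalyst.

What do the drawings themselves say? The reactants are `O[CH:9]=[CH2:4]` and `[H]/N=[CH:8]/[NH2:5]`, and the product is the single molecule `[H]/N=[CH:8]/[CH2:4][CH:9](O)[NH2:5]`. C4-C8 forms and C9-N5 forms, while C8-N5 breaks. C9-C4, drawn double in the reactant, drops to a single bond. The amino group stands on C8 in the reactant and on C9 in the product. The atoms C4, C8, N5 and C9 make up a ring of four atoms at the saddle point.

What would soften the cost? The forecaster reasoned that the hydroxyl oxygen should push density toward C4, so that C4 would attack C8. It reasoned that C9 would then take on positive character, which the hydroxyl group should support. The forecaster thought that the amino nitrogen N5 could serve as the nucleophile for C9. In the forecaster's view both heteroatom groups should bring the barrier down, but it expected the four-membered ring and the lost conjugation to keep it high.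

What did that imply for the geometry? The forecaster pictured the new carbon-carbon contact as the tighter of the two forming contacts and expected the carbon-nitrogen contact to be the longer one. It judged that the new carbon-carbon bond would be partly made and the nitrogen transfer partly done, so it guessed a central transition state.

How long are the changing bonds at the saddle point? The calculation gives 1.82 Å for C4-C8 and 1.92 Å for C9-N5 and 1.51 Å for C8-N5 at the transition state.

How far has each bond come? A word on the measures is needed: the charges are IAO charges and the bond orders are of Wiberg's kind, in the IAO basis, at B3LYP-D3(BJ)/def2-SVP on the data set's geometries. By these measures C4-C8 has made 60% of its change in bond order at the transition state, C9-N5 has made 45% of its change in bond order, and C8-N5 has made 26% of its change in bond order. Over the set, the three forming and breaking bonds have made 44% of their change in bond order on average. The calculation also gives a C9-C4 bond order of 1.16 and a synchronicity of 0.80 at the transition state.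

Where does the charge sit? The calculation finds C4 with a charge of -0.42 e at the transition state and C9 with a charge of 0.20 e. On the amidine side it finds C8 with a charge of 0.14 e and N5 with a charge of -0.41 e.

How high is the barrier? The convention comes ahead of the number: unless something else is named, an energy here is an electronic energy at B3LYP-D3/TZVP in the gas phase, and a barrier is counted from the separate reactants, each as the data set optimised it on its own. The energies are the RGD1 data set's own, at B3LYP-D3/TZVP; the set assigned the saddle point to this reaction with a trained classifier and reports no path followed from it at a DFT level; bond orders and charges are ours, at B3LYP-D3(BJ)/def2-SVP on the data set's geometries. The calculation gives a 53.5 kcal/mol barrier in electronic energy at B3LYP-D3/TZVP in the gas phase (above the separate reactants, each as the data set optimised it on its own). For the two sides it gives a reaction energy of -16.4 kcal/mol in electronic energy at B3LYP-D3/TZVP in the gas phase (between the molecules of the two sides, each as the data set optimised it on its own). For the way back it gives a reverse barrier of 69.9 kcal/mol in electronic energy at B3LYP-D3/TZVP in the gas phase (above the product as the data set optimised it on its own).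

What became of the guesses? On the height: the blind forecast of 40.0 kcal/mol for the barrier in electronic energy at B3LYP-D3/TZVP in the gas phase (above the separate reactants, each as the data set optimised it on its own) came out 13.5 kcal/mol too low. On the carbon-carbon contact: the blind forecast of 2.05 Å for C4-C8 at the transition state came out 0.23 Å too long. On the carbon-nitrogen contact: the forecast of 2.25 Å for C9-N5 came out 0.33 Å too long. On the character of the saddle point: the blind forecast that the transition state would be central holds: the transition state is central.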